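`COC(=O)Oc1ccc(-[c:6]2[n:8][s:9][c:1](=O)[o:5]2)s1`

Notes to self on the thiophene case. C6 carries the thiophene ring, and that thiophene bears a methyl carbonate group on a carbon next to its sulfur. C6 sits between N8 and O5. C1 sits between O5 and S9 and bears the carbonyl oxygen. The heterocycle is a five-membered ring. Drawn out, the step is `COC(=O)Oc1ccc(-[c:6]2[n:8][s:9][c:1](=O)[o:5]2)s1>>COC(=O)Oc1ccc([C:6]#[N+:8][S-:9])s1.O=[C:1]=[O:5]`. The step drawn here, read from left to right, is a loss of carbon dioxide from a 1,3,4-oxathiazol-2-one to a nitrile sulfide. As drawn, C6-O5 and S9-C1 break, C1-O5 rises to a double bond, and C6-N8 rises to a triple bond.

What would one expect from the structures alone? The forecaster reasoned that two bonds would break in one transition state. It reasoned that the product dipole would still be poorly stabilized at that point. It thought the thienyl ring should ease the climb slightly through conjugation with the developing triple bond. For the overall energy the forecaster expected two effects to compete. Forming carbon dioxide and losing the weak sulfur-carbon bond should release energy, while the nitrile sulfide should cost a lot. The forecaster concluded that the balance would lean slightly uphill.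

Now the calculation. For everything below, the level is ωB97M-V/def2-TZVP//B3LYP-D3(BJ)/def2-SVP in the gas phase and the energies are given in electronic energy, unless something else is named; a barrier is counted from the reactant at its lowest located minimum. For the saddle point the calculation finds a barrier in electronic energy above the reactant at its lowest located minimum at ωB97M-V/def2-TZVP//B3LYP-D3(BJ)/def2-SVP in the gas phase that comes to 41.2 kcal/mol. The blind forecast of 32.0 kcal/mol for the barrier in electronic energy above the reactant at its lowest located minimum at ωB97M-V/def2-TZVP//B3LYP-D3(BJ)/def2-SVP in the gas phase was 9.2 kcal/mol too low.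

Where does the count begin? One molecule goes in, and the path has its own end point on that side. Counted from there, the climb is a barrier in electronic energy above the minimum at the reactant end of the path at ωB97M-V/def2-TZVP//B3LYP-D3(BJ)/def2-SVP in the gas phase that comes to 41.2 kcal/mol.

Next, the same geometries under other levels. Side by side, on the geometries optimised at B3LYP-D3(BJ)/def2-SVP, the saddle point's and those of the minima on both sides, the barrier in electronic energy above the reactant at its lowest located minimum in the gas phase comes to 33.5 kcal/mol at B3LYP-D3(BJ)/def2-SVP, 34.2 kcal/mol at B3LYP/6-31G(d), 41.4 kcal/mol at M06-2X/6-31G(d), 37.8 kcal/mol at ωB97X-D/6-311+G(d,p) and 41.2 kcal/mol at ωB97M-V/def2-TZVP. Each level can also be set against the one that made the geometries. Going from B3LYP-D3(BJ)/def2-SVP to B3LYP/6-31G(d)//B3LYP-D3(BJ)/def2-SVP, in electronic energy in the gas phase, moves the barrier, counted from the reactant at its lowest located minimum, by 0.7 kcal/mol, which counts as about the same. Next in line, going from B3LYP-D3(BJ)/def2-SVP to M06-2X/6-31G(d)//B3LYP-D3(BJ)/def2-SVP, in electronic energy in the gas phase, raises the barrier, counted from the reactant at its lowest located minimum, by 7.9 kcal/mol. The third comparison: going from B3LYP-D3(BJ)/def2-SVP to ωB97X-D/6-311+G(d,p)//B3LYP-D3(BJ)/def2-SVP, in electronic energy in the gas phase, raises the barrier, counted from the reactant at its lowest located minimum, by 4.3 kcal/mol.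

Solvent models come last, four of them, two for each medium. Going from the gas phase to a conductor-like polarizable continuum model of acetonitrile at B3LYP-D3(BJ)/def2-SVP, in electronic energy, lowers the barrier, counted from the reactant at its lowest located minimum, by 1.2 kcal/mol; going from the gas phase to the SMD (solvation model based on density) continuum model of acetonitrile at B3LYP-D3(BJ)/def2-SVP, in electronic energy, lowers the barrier, counted from the reactant at its lowest located minimum, by 1.2 kcal/mol. Going from the gas phase to a conductor-like polarizable continuum model of toluene at B3LYP-D3(BJ)/def2-SVP, in electronic energy, moves the barrier, counted from the reactant at its lowest located minimum, by 0.6 kcal/mol, which counts as about the same; going from the gas phase to the SMD (solvation model based on density) continuum model of toluene at B3LYP-D3(BJ)/def2-SVP, in electronic energy, moves the barrier, counted from the reactant at its lowest located minimum, by 0.8 kcal/mol, which counts as about the same.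

Then, where the step leads. The path ends with a reaction energy of 17.7 kcal/mol in electronic energy between the minima at the two ends of the path at ωB97M-V/def2-TZVP//B3LYP-D3(BJ)/def2-SVP in the gas phase. The calculation also has a reaction energy of 22.0 kcal/mol in electronic energy between the separate, relaxed molecules of the two sides at ωB97M-V/def2-TZVP//B3LYP-D3(BJ)/def2-SVP in the gas phase. Beside these stands a reaction energy of 7.8 kcal/mol in electronic energy between the minima at the two ends of the path at B3LYP-D3(BJ)/def2-SVP in the gas phase. The blind forecast of 4.0 kcal/mol for the reaction energy in electronic energy between the separate, relaxed molecules of the two sides at ωB97M-V/def2-TZVP//B3LYP-D3(BJ)/def2-SVP in the gas phase was 18.0 kcal/mol too low.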